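You asked what becomes of this gold complex, and the drawing holds the start of the answer. `[Au+:3]<-1(<-[C:1]2N(CCN2c2c(cc(C)cc2C)C)c2c(C)cc(C)cc2C)<-[C:4](c2c(c(cc(c2)OC)C2CCN(N=2)C(=O)C2CCCC2)[NH2:5])#[C:2]1C>>[Au:3]([C:4]1=[C:2]([NH2+:5]c2c1cc(OC)cc2C1CCN(C(=O)C2CCCC2)N=1)C)<-[C:1]1N(CCN1c1c(C)cc(C)cc1C)c1c(C)cc(cc1C)C`

Behind the energies and structures stands OrbMol v2 (a neural network potential). Begin at the far end, at the cyclopentane ring. One of its carbons carries a carbonyl group, and that carbonyl sits on a nitrogen of a pyrazoline ring. The neighbouring ring nitrogen is doubly bonded to the ring carbon that joins the benzene ring. On that benzene ring a methoxy group stands para to the amine N5, and the carbon bearing N5 has the pyrazoline carbon on one side and the alkyne-bearing carbon on the other. That next carbon holds C4, C4 is triple-bonded to C2, and C2 carries a methyl group. C4 and C2 together hold Au3 side-on, and with that the walk reaches the metal. The other atom on the metal is C1. At the start Au3 bears a dimesityl imidazolidinylidene carbene. The whole holds one positive charge, and no counterion was included.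

What happens here is the attack of an ortho heteroatom on an aryl alkyne bound to gold. As drawn, C2-N5 forms while Au3-C2 breaks. The drawing leaves the shape along the way open. How far from C2 is N5 at the top of the climb, and does the metal leave C2 as N5 arrives? C2-N5 is 2.29 Å in the transition state and 1.52 Å in the product form. Au3-C2 passes from 2.23 Å through 2.65 Å in the transition state to 3.05 Å. Does the metal keep its hold on C4? Au3-C4 moves from 2.24 Å in the reactant form to 2.08 Å in the transition state and to 2.04 Å in the product form. What becomes of the triple bond? In the reactant form C4-C2 is 1.23 Å, at the saddle point 1.26 Å, in the product form 1.33 Å. And how does the metal swing around C4? The angle Au3-C4-C2 is 74° in the reactant form, 103° at the saddle point and 128° in the product form. The angle C1-Au3-C4 is 177° both at the transition state and in the product form.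

Now for the energies. OrbMol v2 aims to copy ωB97M-V/def2-TZVPD; a small network taught at this level on like steps corrected its electronic energies. Zero-point energy is left out of the electronic energies. The scale is gas-phase electronic energy, from the first minimum. The step takes a climb of 10.1 kcal/mol to the saddle point. One starting conformer stands behind the barrier. The second minimum sits 10.4 kcal/mol below the first, which leaves 20.5 kcal/mol for the reverse step. The remaining steps of the cycle were not computed.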